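Let us start with what is drawn on the board. The reactant is `C=COC/C=C\C1OCCO1`, with labels `C1COC(/[CH:4]=[CH:7]\[CH2:2][O:8][CH:9]=[CH2:1])O1`. At one end we have a vinyl group, C1 and C9, and C9 is bonded to the ether oxygen O8. O8 is bonded to the methylene carbon C2, and C2 is joined to the alkene carbons C7 and C4. On C4 hangs a ring of five atoms as drawn, holding two oxygens, attached through the carbon that lies between those oxygens. The two substituents of the alkene are drawn cis.

The product is `[CH2:2]=[CH:7][C@H:4]([CH2:1][CH:9]=[O:8])C1OCCO1`. Reading one drawing against the other, C1-C4 forms and O8-C2 breaks. C9-O8 rises to a double bond, and so we end with an aldehyde. C2-C7 rises to a double bond, C1-C9 drops to a single bond, and C7-C4 drops to a single bond. C4 becomes a stereocentre that carries the acetal ring, the new vinyl group and the chain to the aldehyde. At the transition state the reacting atoms form a ring of six atoms, and its shape is a boat.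

What would one say from the drawings alone? The forecaster reasoned that simple ethers of this kind rearrange over a chair with a familiar gas-phase barrier, and that a boat should cost something on top of that. It thought the acetal ring on C4 would neither help nor hinder the reaction greatly. The forecaster argued that the carbon-oxygen bond should give way ahead of the carbon-carbon bond, since the oxygen lone pair was mistakenly thought to support a cation-like allyl fragment; in fact the ether oxygen leaves with the other, enolate-like fragment. The forecaster judged that the transition state should lie in the middle of the path. It reasoned that both bonds would move through one saddle point, so the path should show no hidden intermediate.

Now we walk along the path, and we need two conventions. For the energies, the level is B3LYP-D3(BJ)/def2-SVP in the gas phase and the energies are given in electronic energy, unless something else is named; a barrier is counted from the minimum at the reactant end of the path. For the bonds, bond orders are Wiberg bond orders in the IAO basis.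

We look at the distance between the two carbon ends and at the ether bond near the start: at 2% of the stretch of the path in which the bonds change the electronic energy at B3LYP-D3(BJ)/def2-SVP in the gas phase is 19.5 kcal/mol above the minimum at the reactant end of the path, with C1-C4 at 2.75 Å (bond order 0.03), O8-C2 at 1.51 Å (0.86). The top is the next thing to locate, and the transition state comes at 38% of the stretch of the path in which the bonds change. On that location, the blind forecast that the transition state would be central holds: judged by how far the bond changes have come, the transition state is central.

How high is the top? The path's own level yields a barrier in electronic energy above the minimum at the reactant end of the path at B3LYP-D3(BJ)/def2-SVP in the gas phase that comes to 33.4 kcal/mol. Beside it, the single point on the same geometry gives a barrier in electronic energy above the minimum at the reactant end of the path at ωB97M-V/def2-TZVP//B3LYP-D3(BJ)/def2-SVP in the gas phase that comes to 38.2 kcal/mol. The blind forecast of 32.0 kcal/mol for the barrier in electronic energy above the minimum at the reactant end of the path at B3LYP-D3(BJ)/def2-SVP in the gas phase was 1.4 kcal/mol too low, which counts as a hit.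

Which of the two bonds has come further at the saddle point? We find that at the transition state, C1-C4 is less advanced than O8-C2. Following each bond by itself, O8-C2 reaches half of its change at 33% of the stretch of the path in which the bonds change, while C1-C4 reaches half of its change at 56% of that stretch. As to the sequence, the blind forecast that O8-C2 would change before C1-C4 along the path holds: along the path C1-C4 lags behind O8-C2.

Do the changes come in separate episodes? The forecast that the path would run in one stage holds: along the path the bonds change in one stage.

Last, we look at the same two distances at the product end, where at 97% of the stretch of the path in which the bonds change the electronic energy at B3LYP-D3(BJ)/def2-SVP in the gas phase is 2.1 kcal/mol above the minimum at the reactant end of the path, with C1-C4 at 1.70 Å (bond order 0.90), O8-C2 at 2.47 Å (0.02).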